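Student: How high is the barrier of this step, and is there one number for it?

Tutor: Begin with the bonds in the reaction as drawn, `c1c(ccc(-c2c(C(=O)O)cccc2)c1)Cn1c([c:8](nc1CCCC)[Cl:1])CN.C[NH:9]C>>c1(n(Cc2ccc(cc2)-c2c(cccc2)C(=O)O)c(n[c:8]1[NH+:9](C)C)CCCC)CN.[Cl-:1]`: C8-N9 forms and C8-Cl1 breaks. Set the two sides next to each other. On the left stand two neutral molecules, the substrate with chlorine on C8 and the dimethylamine with its hydrogen on N9. On the right N9 bears two methyl groups, one hydrogen, C8 and a positive formal charge, and the chlorine stands apart as chloride. The butyl chain, the aminomethyl group on the neighbouring ring carbon and the carboxylic acid group appear unchanged on both sides. In kind, the step is an attack by a neutral amine on a heteroaryl carbon that bears chlorine.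

Three things are open. How high does the saddle point stand? Does that height depend on the kind of energy? And from where is it counted?

For the numbers, keep in mind that gas-phase electronic energy is meant, measured from the separated molecules, save where noted. Behind both energies and geometries stands OrbMol v2 (a neural network potential). For this step the calculation shows a barrier of 35.0 kcal/mol, in electronic energy, above the isolated molecules. The path began from a single initial conformer.

The next kind of energy here is free energy, with its low modes treated after Grimme. That treatment counts each vibration as something between a spring-like oscillator and a free rotor, closer to the rotor the softer the vibration. In free energy (1 atm, 298 K, low modes after Grimme), the barrier counted from the separate molecules is 13.2 kcal/mol higher than in electronic energy. The saddle point then stands at a barrier of 48.2 kcal/mol, in free energy, above the isolated molecules.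

Now the zero of the count. Two partners give two zeros, the separated molecules and the pair they form. Counting from the partners' complex instead of the isolated molecules puts 7.2 kcal/mol on the electronic barrier. On that second count the calculation finds a barrier of 42.2 kcal/mol, in electronic energy, above the partners' complex. Its free-energy counterpart is a barrier of 42.2 kcal/mol, in free energy, above the complex of the two partners.

The step shows a reaction energy of -17.5 kcal/mol, in electronic energy, from start to end of the path, the products lying together as an ion pair (a count that starts at the reactant complex). The potential imitates ωB97M-V with def2-TZVPD. A correction fitted to DFT on similar steps lowered the energy of the saddle point by three tenths of a kcal/mol.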